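`C[N:1]=[C:8]=Nc1ccccc1F.C[C:4](=[O:3])[OH:7]`

Both reactions share one acid, acetic acid, `CC(=O)O`, and one reacting core, a carbodiimide carbon C8 flanked by two nitrogens, of which N1 carries a methyl group. For the 2-fluorophenyl member the step is drawn as `C[N:1]=[C:8]=Nc1ccccc1F.C[C:4](=[O:3])[OH:7]>>C[NH:1]/[C:8](=N/c1ccccc1F)[O:3][C:4](C)=[O:7]`. In both members H7 passes from O7 to N1, and O3 joins C8. N1-H7 forms, C8-O3 forms and O7-H7 breaks. Around them, N1-C8 drops to a single bond, C4-O7 rises to a double bond and O3-C4 drops to a single bond.

What differs lies on the aryl ring of the other nitrogen, the one bonded to C8. One partner is `CN=C=Nc1ccccc1F`, with fluorine on the ring carbon beside the carbon that bears this nitrogen. The other is `CN=C=Nc1ccc(C)cc1`, with a methyl group on the ring carbon opposite it. Neither group stands on an atom that gains or loses a bond, and neither stands next to one. The change sits further off. What does it do to the barrier? How far has each bond come at the transition state, and where does the step end?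

Start with the barrier. Here the level is ωB97M-V/def2-TZVP//B3LYP-D3(BJ)/def2-SVP in the gas phase, energies are told in electronic energy and a barrier is measured from the separated molecules, save where something else is named. Going from the 4-methylphenyl member to the 2-fluorophenyl member raises the barrier in electronic energy above the separated molecules at ωB97M-V/def2-TZVP//B3LYP-D3(BJ)/def2-SVP in the gas phase by 1.5 kcal/mol, from 8.7 kcal/mol to 10.2 kcal/mol.

Now the transition states, one member beside the other. Charges are IAO charges and bond orders are Wiberg bond orders in the IAO basis, at B3LYP-D3(BJ)/def2-SVP. C8 is the reacting atom bonded to the nitrogen that carries the ring, and the new bond at C8 is C8-O3. How does C8-O3 stand beside the new bond at N1? In the calculation, at the transition state of the 4-methylphenyl member, N1-H7 is further along than C8-O3, and at the transition state of the 2-fluorophenyl member, C8-O3 is less advanced than N1-H7. And beside the bond that breaks? O7-H7 is further along than C8-O3 at the transition state of the 4-methylphenyl member, and at the transition state of the 2-fluorophenyl member, O7-H7 is further along than C8-O3. That leaves the two bonds of H7, O7-H7 and N1-H7. O7-H7 and N1-H7 are about equally far along at the transition state of the 4-methylphenyl member, and at the transition state of the 2-fluorophenyl member, O7-H7 and N1-H7 are about equally far along.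

Lengths and charges come next. In the optimised structures, the two members are about the same in the N1-H7 distance, the C8-O3 distance, the O7-H7 distance, the charge on N1, the charge on C8, the charge on O3, the charge on O7 and the charge on H7, all at the transition state. Where does the saddle point stand on the path? The transition state is central in both members.

Each step ends at a product in which C8 bears O3, N1 carries the former H7, and the nitrogen with the ring stays doubly bonded to C8. Between the two ends, the reaction energy in electronic energy between the separate, relaxed molecules of the two sides at ωB97M-V/def2-TZVP//B3LYP-D3(BJ)/def2-SVP in the gas phase for the 2-fluorophenyl member, -20.7 kcal/mol, is lower than that for the 4-methylphenyl member, -18.5 kcal/mol.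

One pair of barriers remains. For the two members, the barrier in electronic energy above the separated molecules at B3LYP-D3(BJ)/def2-SVP in the gas phase for the 4-methylphenyl member, 1.8 kcal/mol, is lower than that for the 2-fluorophenyl member, 3.7 kcal/mol.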